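The reaction as drawn, `CC(C)/[CH:3]=[S+:6]/[O-:2].COC(=O)OC[C:8]#[CH:9]>>COC(=O)OC[C:8]1=[CH:9][O:2][S:6][C@H:3]1C(C)C`, carries an isopropyl group and one hydrogen on C3 of the first molecule, and a methylene group bearing a methyl carbonate on C8 of the second. The step drawn here, read from left to right, is a 1,3-dipolar cycloaddition of a sulfine (a thiocarbonyl oxide) to an alkyne.

In the sulfine, three atoms react in a chain. C3 is doubly bonded to S6, which carries a formal positive charge, and S6 is singly bonded to O2, which carries a formal negative charge. O2 is a terminal atom with no further substituent, and S6 bears nothing beyond C3 and O2. The alkyne is terminal: C9 bears one hydrogen and is triply bonded to C8. The methylene group on C8 is joined through an oxygen atom to the carbonyl carbon of the carbonate, and a methoxy group completes that carbonate.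

Two bonds form. C3-C8 joins the carbon end of the sulfine to the substituted alkyne carbon, and O2-C9 joins the oxygen end to the terminal alkyne carbon. C3-S6 drops to a single bond. C8-C9 is a triple bond in the alkyne and a double bond in the product. S6-O2 is drawn as a single bond on both sides, and the product carries no formal charge on S6 or O2.

New in the product is a five-membered ring of C3, S6, O2, C9 and C8. C3 is now a stereocentre bearing its hydrogen and the isopropyl group.

In this class two molecules meet at the saddle point; level, geometries and harmonic frequencies: B3LYP-D3(BJ)/def2-SVP, gas phase; both barriers count from the separated molecules. Zero-point energy is what a molecule's vibrations keep at absolute zero; a barrier takes in its change from starting point to saddle point. This reaction's barrier: 9.7 kcal/mol in electronic energy, 11.0 kcal/mol with zero-point energy; the correction is +1.3 kcal/mol. Over 615 counted reactions of the class: a median of +1.0 kcal/mol, +0.7 kcal/mol to +1.3 kcal/mol for four in five. Adding 1.0 kcal/mol to the electronic barrier of each of these reactions gave the one with zero-point energy to within 0.3 kcal/mol in at least four cases in five: the margin to keep. Here: 9.7 kcal/mol plus 1.0 kcal/mol makes 10.7 kcal/mol, against 11.0 kcal/mol computed: 0.3 kcal/mol apart, inside the margin. The def2-SVP basis is too small for the bonds of oxidised sulfur. With the geometries unchanged, a better level, ωB97M-V/def2-TZVP, gives this step an electronic barrier of 21.1 kcal/mol.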